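Bonds to make and break in `Clc1cccc([C:2]#[N+:4][O-:5])c1.COC(=O)[C:9]#[C:1]C(F)(F)F>>COC(=O)[c:9]1[o:5][n:4][c:2](-c2cccc(Cl)c2)[c:1]1C(F)(F)F`: C2-C1 and O5-C9 are the two that form, and no bond between labelled atoms breaks outright. As drawn, from left to right, this step is a 1,3-dipolar cycloaddition of a nitrile oxide to an alkyne.

The first partner, `Clc1cccc([C:2]#[N+:4][O-:5])c1`, is built on the three-atom chain C2, N4, O5. C2 is triple-bonded to N4, and N4 is singly bonded to O5; N4 carries the formal plus charge and O5 the formal minus charge. The only other neighbour of C2 is a benzene ring, with a chlorine meta to the point of attachment. The second partner, `COC(=O)[C:9]#[C:1]C(F)(F)F`, is an alkyne with its triple bond between C9 and C1. C9 carries a methyl ester group, attached through the carbonyl carbon, and C1 carries a trifluoromethyl group. Neither alkyne carbon has a hydrogen on it.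

The right side is a single molecule, `COC(=O)[c:9]1[o:5][n:4][c:2](-c2cccc(Cl)c2)[c:1]1C(F)(F)F`, with a new five-membered ring of one oxygen, one nitrogen and three carbons. The ring runs O5, N4, C2, C1, C9 and closes back on O5, with the ester on C9 beside the ring oxygen, the trifluoromethyl group on C1 between the ring carbons C2 and C9, and the chlorophenyl group on C2 beside the ring nitrogen. N4 and O5 have only their two ring neighbours. C2-N4 and C1-C9, each triple on the left, are ring bonds on the right, and the product carries no formal charges.

Only the level of the energy changes: the geometries are those of B3LYP-D3(BJ)/def2-SVP; reaction energies are differences between the separate, relaxed molecules of the two sides; the comparison is of electronic energies in the gas phase. The reaction energy of this step is -82.6 kcal/mol at M06-2X/def2-TZVP, -87.8 kcal/mol at ωB97M-V/def2-TZVP; that is a shift of -5.2 kcal/mol. Within the class, over 231 counted steps, the median shift is -4.8 kcal/mol, with eight of ten between -5.4 kcal/mol and -3.9 kcal/mol; this step is among those counted and lies inside that span. As to a further step of the class, the reaction energy at ωB97M-V/def2-TZVP is estimated as the one at M06-2X/def2-TZVP less 4.8 kcal/mol, allowing 0.9 kcal/mol, that span's farthest reach from its median; it is the shift's spread that the margin measures: how near either level comes to the true value is another matter. For this step the rule yields -82.6 kcal/mol less 4.8 kcal/mol, that is -87.4 kcal/mol, against -87.8 kcal/mol at ωB97M-V/def2-TZVP; the difference, 0.4 kcal/mol, is inside the margin.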